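How far along its path does the saddle point of this union of two ketenes lie, and where does that place the step among others of its class?

In the drawn reaction `O=[C:5]=[CH2:8].CC(C(C)C)=[C:4]=[O:3]>>C/C(C(C)C)=[C:4]1\[CH2:8][C:5](=O)[O:3]1`, the parent ketene reacts at C5 and C8. C8 is a methylene end bearing two hydrogens. C5 is the central carbon, double-bonded to C8 on one side and to an unlabelled oxygen on the other. In the substituted ketene, C4 is the central carbon, double-bonded to O3 and to a carbon bearing a methyl group and an isopropyl group. C4 itself carries no hydrogen, and O3 is a terminal oxygen. The two alkyl groups therefore sit next to C4, on its neighbouring carbon, and the parent ketene carries only hydrogens at its methylene end.

The step drawn here, read from left to right, is a [2+2] cycloaddition of two ketenes to a 4-alkylidene beta-lactone (the diketene type).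

The new connections run across the two ketenes. C8-C4 forms between the methylene end of the parent ketene and the central carbon of the substituted ketene. C5-O3 forms between the central carbon of the parent ketene and the oxygen of the substituted ketene. These are the two bonds that form, and no bond breaks as drawn. C8-C5 drops to a single bond, and C4-O3 drops to a single bond.

The product as drawn holds a four-membered ring. That ring runs from C4 to C8, on to C5, on to O3 and back to C4. C8 stays a methylene carbon with its two hydrogens, now set between C4 and C5. C5 keeps its unlabelled oxygen as a carbonyl group and is also bonded to O3, which makes it the carbonyl carbon of the lactone. O3 links C4 and C5 as the ring oxygen. C4 has O3 and C8 as its ring neighbours and keeps its double bond to the carbon bearing the methyl and isopropyl groups. This double bond stands outside the ring, and its alkyl-bearing carbon stands two bonds from both C8 and O3. The step thus pairs a methylene end at C8 with a central carbon at C4 whose neighbour bears both alkyl groups.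

A bond's progress is the share made of its change in Wiberg bond order from end to end of the path; the energies, electronic, in the gas phase, at B3LYP-D3(BJ)/def2-SVP, count from the complex of the two partners. 26.9 kcal/mol is the barrier, -25.0 kcal/mol the reaction energy. At the saddle point C8-C4 measures 1.64 Å (bond order 0.72) and C5-O3 measures 2.46 Å (bond order 0.15). On the mean the two forming bonds have come 43% of their way at the saddle point; the 251 steps of its class computed alike show a median of 33%, eight of ten between 26% and 44%: this step lies at the upper edge of that span, within a point of its end. Of these steps the half with a reaction energy of -30.8 kcal/mol or under has its saddle points at a median of 28%, the other half at 39%: in this class the bonds have come less far at the saddle points of the more downhill steps; this step is of the less downhill half. Beside two other classes computed alike, from the most downhill on, each with its median reaction energy and the median of how far the bonds have come at its saddle points: 205 steps of the kind a 1,3-dipolar cycloaddition of a nitrile sulfide to an alkyne: -75.4 kcal/mol, 18%; this step's own class, 251 steps: -30.8 kcal/mol, 33%; 32 steps of the kind a [2+2] cycloreversion of a cyclobutanone to a ketene and an alkene: +22.7 kcal/mol, 52%. Of every 100 steps of this step's class 97 have the bond in C8-C4's place further along at the saddle point, 0 the one in C5-O3's place, and in 3 the two are level or no call can be made; in this step C8-C4 is the further along. Eight of ten or more of the steps of this step's class keep within 11 points of its median; allow for as much on a next step of the class; less far the more downhill that next step is.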